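`C/[N+:7]([CH2-:6])=[CH:3]\[C:1](C)=O.CO[C:4]#[CH:9]>>CO[C:4]1=[CH:9][CH2:6][N:7](C)[C@@H:3]1[C:1](C)=O`

`C/[N+:7]([CH2-:6])=[CH:3]\[C:1](C)=O.CC[C:4]#[CH:9]>>CC[C:4]1=[CH:9][CH2:6][N:7](C)[C@H:3]1[C:1](C)=O`

The pair shown is made of two reactions of a single class: from left to right as drawn, a 1,3-dipolar cycloaddition of an azomethine ylide to an alkyne each time.

Both reactions start from the same ylide: a positively charged nitrogen, N7, with a negatively charged methylene end at C6 and a double bond to C3, which carries the acetyl group through C1. The left-hand side of each reaction also holds a terminal alkyne, with the triple bond C4-C9 and a hydrogen on C9. The right-hand side of each is one neutral molecule built around a five-membered ring that contains one nitrogen. Two bonds form, C3-C4 and C6-C9, and these close the ring. As drawn, no bond breaks outright. The link between N7 and C3 is double on the left and single on the right. C4-C9 is triple on the left and double on the right. The charges on N7 and C6 are gone. The one group changed is the group on C4: in the methoxy member it is methoxy, joined through its oxygen, and in the ethyl member it is ethyl, joined through its methylene carbon. On both sides of each reaction that group sits directly on C4, an atom whose bonds change. On the left, C4 is the substituted alkyne carbon; on the right, it is the ring carbon holding the new bond to C3.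

A difference of 1.0 kcal/mol or less is too close to call; above that, the lower reaction energy is the more negative or less positive one; the same structures, those optimised in the gas phase, are used in both media; what is compared throughout is the electronic reaction energy at B3LYP-D3(BJ)/def2-SVP; a reaction energy is, for both members, the difference between the separate, relaxed molecules of the two sides, left-hand side subtracted from right-hand side.

In the gas phase, -79.4 kcal/mol is computed as the reaction energy of the methoxy member, -71.9 kcal/mol as that of the ethyl member: the methoxy member is lower in reaction energy by 7.5 kcal/mol.

The methoxy member has a reaction energy of -76.6 kcal/mol in a conductor-like polarizable continuum model of toluene, the ethyl member one of -69.0 kcal/mol: the methoxy member is lower in reaction energy by 7.6 kcal/mol.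

Run the ethyl member's reaction forwards and the methoxy member's backwards, on paper: the energy of that exchange is the ethyl member's reaction energy less the methoxy member's.

The methoxy member's reaction energy shifts by +2.8 kcal/mol between the gas phase and the conductor-like model of toluene; the ethyl member's shifts by +2.9 kcal/mol; the difference between the two changes by 0.1 kcal/mol, from +7.5 kcal/mol to +7.6 kcal/mol.

From 374 reactions of this class 545 pairs were formed and counted: the median shift of a reaction energy is 2.3 kcal/mol in size, the median change of a difference 0.4 kcal/mol; eight in ten differences change by 0.8 kcal/mol or less; ranking is possible in the gas phase for 468 pairs: in the conductor-like model of toluene the ranking comes out the same in 462, opposite in none, too close to call in 6; this pair is part of that count.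

For one more pair from the class, estimate the difference in the conductor-like model of toluene by the one in the gas phase; eight times out of ten the two lie within 0.8 kcal/mol; of the 468 ranked pairs the ranking survives in 462; the 0.4 kcal/mol of a difference compares with 2.3 kcal/mol for a reaction energy on its own: at least double; the counts compare one setting with the other and give no verdict on the continuum model.

In this pair the difference changes by 0.1 kcal/mol, within the rule's 0.8 kcal/mol; the methoxy member stays the lower member, in the gas phase and in the conductor-like model of toluene.

How often such an estimate holds was counted on some computed cases of the class; for further cases it may hold less often.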